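`O=[N+]([O-])[C@H:9]1[CH2:6][C:4](c2ccccc2)=[N:8]1`

Start with what a chemist sees on the page. C9 carries one hydrogen and the group that differs: nitro in `O=[N+]([O-])[C@H:9]1[CH2:6][C:4](c2ccccc2)=[N:8]1`, acetyl in `CC(=O)[C@@H:9]1[CH2:6][C:4](c2ccccc2)=[N:8]1`. Each molecule is a four-membered ring of C9, C6, C4 and N8, with a double bond between C4 and N8. C6 is a plain methylene, and the phenyl ring on C4 is common to both.

The nitro member reacts as `O=[N+]([O-])[C@H:9]1[CH2:6][C:4](c2ccccc2)=[N:8]1>>O=[N+]([O-])/[CH:9]=[N:8]\[C:4](c1ccccc1)=[CH2:6]`, and the acetyl member as `CC(=O)[C@@H:9]1[CH2:6][C:4](c2ccccc2)=[N:8]1>>CC(=O)/[CH:9]=[N:8]\[C:4](c1ccccc1)=[CH2:6]`. C6-C9 breaks and the ring opens to a chain. C6-C4 rises to a double bond, N8-C9 rises to a double bond, and C4-N8 drops to a single bond. The varied group therefore sits directly on a reacting atom: C9 loses its bond to C6 and takes on a double bond to N8.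

The forecaster pictured electron density that would gather on C9 as C6-C9 stretched. It reasoned that either group should take up that density in a low-lying empty orbital. The forecaster thought that the nitro group would be the stronger acceptor, with a lower empty orbital and a stronger inductive pull. The forecaster expected the nitro member to have the lower barrier, and it guessed a definite figure for the gap.

Unless something else is named, an energy here is an electronic energy at ωB97M-V/def2-TZVP on geometries from B3LYP-D3(BJ)/def2-SVP in the gas phase, and a barrier is counted from the reactant at its lowest located minimum. The blind forecast that the nitro member would have the lower barrier does not hold: the barrier in electronic energy above the reactant at its lowest located minimum at ωB97M-V/def2-TZVP//B3LYP-D3(BJ)/def2-SVP in the gas phase for the acetyl member, 37.1 kcal/mol, is lower than that for the nitro member, 39.4 kcal/mol. On the size of the separation, the blind forecast of 2.0 kcal/mol for the gap by which the nitro member would lie below the other, both barriers taken in electronic energy above the reactant at its lowest located minimum at ωB97M-V/def2-TZVP//B3LYP-D3(BJ)/def2-SVP in the gas phase, came out 4.3 kcal/mol too large. Stepping from the acetyl group to the nitro group on C9, the barrier in electronic energy above the reactant at its lowest located minimum at ωB97M-V/def2-TZVP//B3LYP-D3(BJ)/def2-SVP in the gas phase of the nitro member lies 2.3 kcal/mol above that of the acetyl member.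

Now the transition states. The group stands on C9. The bond to ask about next is C6-C9, the one that breaks at that atom. The bond orders are of Wiberg's kind, in the IAO basis, at B3LYP-D3(BJ)/def2-SVP. Set the two optimised structures next to each other, and the two members are about the same in the C6-C9 distance and the share of its change in bond order that C6-C9 has made, all at the transition state. As for where each transition state sits between the ring and the open chain, the transition state is central in both members.

The open chains come next, `C=C(/N=C\[N+](=O)[O-])c1ccccc1` from the nitro ring and `C=C(/N=C\C(C)=O)c1ccccc1` from the acetyl ring. Between ring and chain, the reaction energy in electronic energy between the separate, relaxed molecules of the two sides at ωB97M-V/def2-TZVP//B3LYP-D3(BJ)/def2-SVP in the gas phase for the acetyl member, 5.9 kcal/mol, is lower than that for the nitro member, 8.5 kcal/mol. The two barriers can also be read a second way. Finally, the barrier in electronic energy above the reactant at its lowest located minimum at B3LYP-D3(BJ)/def2-SVP in the gas phase for the acetyl member, 33.1 kcal/mol, is lower than that for the nitro member, 35.1 kcal/mol.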